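`N#Cc1cccc([C:3]2=[CH:2][CH2:7][N:6]=[N:5][CH2:8]2)c1`

An aryl group, a benzene ring with a cyano group meta to its point of attachment, sits on the ring carbon C3, next to the methylene carbon C8 and the alkene carbon C2, in the reaction `N#Cc1cccc([C:3]2=[CH:2][CH2:7][N:6]=[N:5][CH2:8]2)c1>>N#Cc1cccc([C:3]([CH:2]=[CH2:7])=[CH2:8])c1.[N:6]#[N:5]`. The step drawn here, read from left to right, is a retro-Diels-Alder loss of dinitrogen from a 3,6-dihydropyridazine to a diene. The reactant holds a six-membered ring of four carbons and two nitrogens; going round the ring, the atoms are C3, C2, C7, N6, N5 and C8. C3 and C2 share the ring's carbon-carbon double bond. C2 carries one hydrogen, while C7 and C8 are methylene carbons with two hydrogens each. N5 and N6 are joined by a double bond, and each nitrogen has one ring carbon as its other neighbour: N6 is bonded to C7, and N5 is bonded to C8. Of the four ring carbons, C3 alone bears a group other than hydrogen, and the aryl group with its cyano group takes no part in the bond changes as drawn. Two bonds break in this step: C7-N6 and C8-N5. C7-C2 rises to a double bond, C3-C8 rises to a double bond, and C2-C3 drops to a single bond. N5-N6 rises to a triple bond, which releases the two nitrogens as dinitrogen. The six-membered ring is gone from the organic product, an open chain with C7 and C8 as terminal methylene carbons of its two new double bonds and with the aryl group on C3. The geometries come from B3LYP-D3(BJ)/def2-SVP; the barriers, electronic energies in the gas phase, count from the reactant at its lowest located minimum. At M06-2X/def2-TZVP this step's barrier is 11.5 kcal/mol, at ωB97M-V/def2-TZVP 12.7 kcal/mol: a move by +1.2 kcal/mol. For that change the class's median is +1.1 kcal/mol over 326 steps computed alike; eight of ten lie between +0.9 kcal/mol and +1.5 kcal/mol; this step lies inside that span. A next step of this class computed alike: its barrier at M06-2X/def2-TZVP plus the class's median, give or take 0.4 kcal/mol, is what to expect at ωB97M-V/def2-TZVP: it held in eight of ten or more of these steps. This step's own sum, 12.6 kcal/mol, misses its barrier at ωB97M-V/def2-TZVP by 0.1 kcal/mol: within the allowance.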